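Start with the groups as drawn on the reaction scheme: `C=C[C:8](C(=O)OC)=[N+:2]=[N-:1].C[C:5]#[C:3]Br>>C=C[C@@:8]1(C(=O)OC)[N:2]=[N:1][C:3](Br)=[C:5]1C`. As drawn, from left to right, this step is a 1,3-dipolar cycloaddition of a diazo compound to an alkyne.

The diazo carbon C8 carries a vinyl group and a methyl ester group, and it is double-bonded to N2, which is double-bonded to the end nitrogen N1. N2 has a formal plus charge and N1 a formal minus charge. The other molecule is propyne with a bromine on its end carbon: C3 holds the bromine and C5 holds the methyl group, with the triple bond C5-C3 between them. The product is one neutral molecule with a ring of five atoms, running C8, N2, N1, C3, C5 and back to C8. Two bonds form: C8-C5 joins the diazo carbon to the methyl-bearing alkyne carbon, and N1-C3 joins the end nitrogen to the bromine-bearing one. No pair of bonded atoms comes apart. C8-N2 drops to a single bond, C5-C3 drops to a double bond, and the formal charges on N2 and N1 are gone. C8 now has four different neighbours, the vinyl group, the ester group, N2 and C5, and the drawing shows one mirror-image form.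

The comparison is of electronic energies in the gas phase; only the level of the energy changes: the geometries are those of B3LYP-D3(BJ)/def2-SVP; by reaction energy is meant the difference between the separate, relaxed molecules of the two sides. This step's reaction energy reads -42.9 kcal/mol at B3LYP-D3(BJ)/def2-SVP and -38.1 kcal/mol at B3LYP-D3(BJ)/def2-TZVP; the shift is +4.8 kcal/mol. Over 479 counted steps of this class, the median shift is +5.4 kcal/mol and eight of ten fall between +4.5 kcal/mol and +7.5 kcal/mol; among those counted, this step lies inside that span. On a further step of the class, its reaction energy at B3LYP-D3(BJ)/def2-SVP plus 5.4 kcal/mol stands for the one at B3LYP-D3(BJ)/def2-TZVP; the margin is 2.1 kcal/mol, as far as that span reaches from the median; what the margin covers is the shift's spread among the counted steps, not the error of either level. Applied to this step, the rule turns -42.9 kcal/mol into -37.5 kcal/mol (plus 5.4 kcal/mol), against -38.1 kcal/mol at B3LYP-D3(BJ)/def2-TZVP; the difference, 0.6 kcal/mol, is inside the margin. B3LYP-D3(BJ)/def2-TZVP puts this step's reaction energy too high: on the same geometries ωB97M-V/def2-TZVP gives -47.3 kcal/mol.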